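The question is which bonds change between which labelled atoms in the step `N[C:1](=O)[CH2:8][CH:6]=[O:7]>>N[C:1](=O)[O:7][CH:6]=[CH2:8]`, and what the barrier of this step comes to in two kinds of calculation. C1-O7 has to be made and C1-C8 has to be broken; C8-C6 rises to a double bond and C6-O7 drops to a single bond. What is called its class here: steps of two public data sets, computed anew, whose bonds form, break and change in order between the same elements and in the same pattern as this one's.

The reactant is an open chain of three carbons. C1 is the carbon of a primary amide: it bears an amino group and a doubly bonded oxygen, and its remaining bond joins it to C8. The nitrogen and that oxygen carry no label of change, and both stay on C1. C8 is a methylene group with two hydrogens, joined by single bonds to C1 and C6. C6 is an aldehyde carbon, with one hydrogen and a double bond to O7, and O7 bears nothing else. Reactant and product are isomers, both neutral, with no formal charge on any atom and no ring as drawn. No bond to hydrogen changes.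

The product is ethenyl carbamate, and C1-O7 is the new bond in it. C1 now bears the amino group, its doubly bonded oxygen and O7, and no carbon. O7 links C1 to C6, and C8 is a terminal methylene end on C6, which retains its one hydrogen.

At the saddle point the reacting atoms C1, C8, C6 and O7 form a ring of four atoms.

Both barriers are electronic energies in the gas phase, counted from the minimum at the reactant end of the path, on geometries from B3LYP-D3(BJ)/def2-SVP. From B3LYP/def2-SVP to B3LYP-D3(BJ)/def2-SVP this step's barrier goes from 67.2 kcal/mol to 66.9 kcal/mol: by -0.3 kcal/mol. Among the 241 steps of its class computed alike the median move is +0.3 kcal/mol; between -0.4 kcal/mol and +0.7 kcal/mol lie eight of ten: this step lies inside that span. A small median move, +0.3 kcal/mol: what counts on a next step of this class computed alike is the allowance, 0.7 kcal/mol around the barrier at B3LYP/def2-SVP with the median added: it held in eight of ten or more of these steps. On this step itself 67.2 kcal/mol with the median added gives 67.5 kcal/mol, 0.6 kcal/mol from the 66.9 kcal/mol at B3LYP-D3(BJ)/def2-SVP: within that allowance; taken as it is, the barrier at B3LYP/def2-SVP misses that at B3LYP-D3(BJ)/def2-SVP by 0.3 kcal/mol; this step is itself among the 241 steps counted.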